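Student: How high is the barrier of this step, and which number should I quote?

Tutor: Here is the step as drawn: `c1c[n:1]c2nc(-c3c4c(nc(-c5ccc(F)cc5)c3)cccc4)[nH]c2c1.[CH3:6][Br:8]>>c1c(nc2ccccc2c1-c1[nH]c2c(n1)[n+:1]([CH3:6])ccc2)-c1ccc(cc1)F.[Br-:8]`. Look first at what sits around the reacting atoms. The substrate has a six-membered ring fused to a five-membered ring that holds two nitrogens, one of them bearing hydrogen. N1 is the pyridine-type nitrogen of this ring pair, bonded to a carbon bearing hydrogen and to a fusion carbon, and that fusion carbon carries the hydrogen-free nitrogen of the other ring. C6 bears three hydrogens and Br8. In the product N1 carries C6 and a formal positive charge, and Br8 stands alone as the anion. N1-C6 forms and C6-Br8 breaks. What happens here is a displacement of halide from an alkyl halide by a pyridine-type nitrogen.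

How high is the saddle point between these two sides? In which kind of energy, and over what zero? For the numbers, gas-phase electronic energy is meant, counted from the separate molecules, if nothing else is said. The source of both energies and geometries is OrbMol v2 (a neural network potential). Take the bare electronic energy: for this step the calculation returns a barrier that comes to 26.3 kcal/mol above the separated molecules, in electronic energy. The path was followed from one initial conformer.

Now turn to free energy. The treatment of low modes after Grimme places each vibration's entropy between that of a harmonic oscillator and that of a free rotor, the softer the vibration the closer to the rotor, while zero-point energy and enthalpy stay harmonic. On the scale of free energy (298 K, 1 atm, low modes treated after Grimme), the barrier counted from the isolated molecules is 12.6 kcal/mol above its value in electronic energy. The same saddle point then stands at a barrier that comes to 38.9 kcal/mol above the separate molecules, in free energy.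

And where does the count begin? The two partners can be taken apart or taken as the pair they form, and each choice gives a zero of its own. The calculation then has a barrier that comes to 31.8 kcal/mol above the complex of both partners, in electronic energy. Put side by side, from the partners' complex the electronic barrier is 5.5 kcal/mol higher than from the isolated molecules. The free-energy figure to quote beside it is a barrier that comes to 33.5 kcal/mol above the complex of both partners, in free energy. The potential imitates ωB97M-V in def2-TZVPD.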